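At the reactant end of the path the molecule is `c1cc(-c2cc[c:7]([N+:2]#[C-:3])cc2)co1`. Read it from one end to the other, as you read any substrate. A furan ring is joined through one of its carbons to a benzene ring. The benzene ring has six carbons. The carbon opposite the furan link is C7. On C7 sits the isocyanide group: C7 is bonded to N2, N2 carries the formal plus charge, and the terminal atom C3 carries the formal minus charge. The ring holds the group through its nitrogen, and the carbon end stands free.

The whole change as drawn is `c1cc(-c2cc[c:7]([N+:2]#[C-:3])cc2)co1>>c1cc(-c2cc[c:7]([C:3]#[N:2])cc2)co1`. As drawn, from left to right, this step is a rearrangement of an isocyanide to a nitrile.

Compare the two sides and the bookkeeping is short. C7-C3 forms. C7-N2 breaks. The nitrogen and the carbon of the group stay joined to each other on both sides, and the right-hand side carries no formal charges. The furan ring looks the same on both sides, and none of its bonds changes. So the group turns end for end on C7, and that one ring carbon is where the drawn change takes place.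

What is open concerns the path between these two structures. Do the two bonds at C7 change together, or one after the other? Where on the path does the transition state lie? And how high is the climb?

To follow the path, energies are given in electronic energy at B3LYP-D3(BJ)/def2-SVP in the gas phase, unless something else is named, and a barrier is counted from the minimum at the reactant end of the path. Bond orders are Wiberg bond orders in the IAO basis.

The place to keep your eye on is C7, with its two distances to the group, one to C3 and one to N2, and the bond order of each. At 26% of the stretch of the path in which the bonds change the electronic energy at B3LYP-D3(BJ)/def2-SVP in the gas phase is 31.7 kcal/mol above the minimum at the reactant end of the path, with C7-C3 at 2.02 Å (bond order 0.20), C7-N2 at 1.49 Å (0.86).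

Now the question of the two bonds at C7. C7-C3 is half changed at 53% of the stretch of the path in which the bonds change, and C7-N2 is half changed at 57% of that stretch. Along the path the bonds change in one stage.

Next comes the top of the climb. The transition state lies at 64% of the stretch of the path in which the bonds change. Judged by how far the bond changes have come, the transition state is late. The atoms to look at there are the same three: C7, C3 and N2. At 64% of the stretch of the path in which the bonds change the electronic energy at B3LYP-D3(BJ)/def2-SVP in the gas phase is 41.9 kcal/mol above the minimum at the reactant end of the path, with C7-C3 at 1.63 Å (bond order 0.70), C7-N2 at 1.79 Å (0.44). The point at 64% of that stretch is not the path's end: its energy stands 61.4 kcal/mol above the minimum at the product end of the path. The calculation gives a reaction energy of -19.5 kcal/mol in electronic energy between the minima at the two ends of the path at B3LYP-D3(BJ)/def2-SVP in the gas phase.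

How high is the climb, then? The calculation puts it at a 41.9 kcal/mol barrier in electronic energy above the minimum at the reactant end of the path at B3LYP-D3(BJ)/def2-SVP in the gas phase. Beside that figure stands a 37.2 kcal/mol barrier in electronic energy above the minimum at the reactant end of the path at ωB97M-V/def2-TZVP//B3LYP-D3(BJ)/def2-SVP in the gas phase.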